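`CC[CH2:1][NH:8][CH2:9]C`

Which barrier belongs to the step that makes H1-H9 and breaks C1-H1 and C9-H9, and how far does that barrier differ between two kinds of calculation on the same geometries? The step is drawn as `CC[CH2:1][NH:8][CH2:9]C>>CC[CH-:1]/[NH+:8]=[CH:9]\C.[H][H]`. Sorted by what happens to the bonds, this step stands with steps that start from one molecule, from two public data sets, recomputed alike, in which likewise a hydrogen-hydrogen bond forms, two carbon-hydrogen bonds break and a carbon-nitrogen single bond becomes a double bond. In the steps of one class the same bonds change and the same ones share an atom; the members have at most 7 non-hydrogen atoms. The reactant `CC[CH2:1][NH:8][CH2:9]C` is a secondary amine: N8 carries one hydrogen, a propyl group and an ethyl group. C1 is the methylene carbon of the propyl group, bonded to N8; besides H1 it bears a second hydrogen and an ethyl group of its own. C9 is the methylene carbon of the ethyl group on N8; besides H9 it bears a second hydrogen and a methyl group. H1 and H9 stand on two different carbons, and these carbons are linked through N8 and have no bond to each other. The two hydrogens leave as one molecule, `[H][H]`, and one molecule of reactant gives two of product. At the saddle point C1, H1, H9, C9 and N8 form a ring of five atoms. In the organic product `C/[CH:9]=[NH+:8]\[CH-:1]CC`, C9-N8 rises to a double bond; N8 now bears a formal positive charge and C1, with one hydrogen left, a formal negative charge. Gas phase, electronic energies, barriers from the minimum at the reactant end of the path; the geometries come from B3LYP-D3(BJ)/def2-SVP. This step's barrier reads 68.1 kcal/mol at B3LYP-D3(BJ)/def2-SVP and 76.1 kcal/mol at ωB97M-V/def2-TZVP, a move by +8.0 kcal/mol. That move has a median of +8.4 kcal/mol in its class (49 steps computed alike) and runs from +6.3 kcal/mol to +10.4 kcal/mol in eight of ten: this step lies inside that span. An estimate for a next step of the class computed alike: its barrier at B3LYP-D3(BJ)/def2-SVP and the class's median on top, 2.1 kcal/mol either way, for the barrier at ωB97M-V/def2-TZVP; eight of ten or more of the counted steps bear that out. If nothing is added, this step's barrier at B3LYP-D3(BJ)/def2-SVP is 8.0 kcal/mol off the one at ωB97M-V/def2-TZVP; once the median is added the distance is 0.4 kcal/mol (the sum: 76.5 kcal/mol): within the allowance. This step is one of the 49 steps counted.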